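Look at what sits on the reacting atoms in `O=C(C(F)(F)F)/[CH:4]=[S+:2]/[O-:9].FC(F)C[C:6]#[CH:8]>>O=C(C(F)(F)F)[C@@H:4]1[S:2][O:9][CH:8]=[C:6]1CC(F)F`. Partner A is `O=C(/[CH:4]=[S+:2]/[O-:9])C(F)(F)F`, which bears S2, C4 and O9, and partner B is `[CH:8]#[C:6]CC(F)F`, which bears C6 and C8. C4 carries one hydrogen and a carbonyl group, and the far side of that carbonyl is a trifluoromethyl group. C4 is double-bonded to S2, which holds the positive charge as drawn, and O9 on S2 holds the negative one. C8 is the open end of the alkyne and keeps its hydrogen. C6 carries a methylene, and the next carbon along that chain bears two fluorines.

The step drawn here, read from left to right, is a 1,3-dipolar cycloaddition of a sulfine (a thiocarbonyl oxide) to an alkyne. This sulfine has two forms, and this step starts from the one with the larger group on carbon across from the oxygen; its barrier and reaction energy count from that form alone.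

The drawing tells us what has to happen. C4-C6 forms, O9-C8 forms, and a five-membered ring closes through C4, S2, O9, C8 and C6. C4-S2 drops to a single bond, and the triple bond C6-C8 ends up as the double bond of the ring.

Before any numbers, a word on terms: charges are IAO charges and bond orders are Wiberg bond orders in the IAO basis, at B3LYP-D3(BJ)/def2-SVP. How far have the two new bonds come at the transition state, and is one ahead of the other? The optimised structure has C4-C6 at 2.28 Å and O9-C8 at 2.06 Å at the transition state. For scale, the ring at the end of the path has C4-C6 at 1.53 Å at the product end of the path and O9-C8 at 1.35 Å. On average the two forming bonds stand at 31% of their change in bond order at the transition state. O9-C8 and C4-C6 are about equally far along at the transition state, with a synchronicity of 0.99 at the transition state. Of the bonds already there, the transition state has C4-S2 with a bond order of 1.29 at the transition state and C6-C8 with a bond order of 2.45. This is an early transition state, and the path runs in one stage.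

What moves the structure across the top? The calculation finds a single imaginary frequency of 446i cm-1. Of the stretching of the two forming bonds in the imaginary mode, O9-C8 makes up 56%.

Which partner hands over electrons? Partner B has given up 0.10 e of charge at the transition state, and partner A has taken up 0.10 e of charge at the transition state. The alkyne end C8 carries -0.22 e on C8 at the reactant end of the path and -0.11 e on C8 at the transition state.

Now for the cost of all this, and a note on how to read it: unless the sentence names something else, read every energy as electronic energy at ωB97M-V/def2-TZVP on geometries from B3LYP-D3(BJ)/def2-SVP in the gas phase and every barrier as measured from the complex of the two partners. What does it take to bend each partner into shape? The electronic distortion energy of partner A at B3LYP-D3(BJ)/def2-SVP in the gas phase, 13.4 kcal/mol, is larger than that of partner B, 10.0 kcal/mol. Against that bending stands an electronic interaction energy of -12.4 kcal/mol between the two distorted partners at the transition state at B3LYP-D3(BJ)/def2-SVP in the gas phase.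

How high is the climb? It comes out as a barrier of 25.9 kcal/mol above the complex of the two partners, in electronic energy at ωB97M-V/def2-TZVP//B3LYP-D3(BJ)/def2-SVP in the gas phase. And where does the step end? The path closes with a reaction energy of -47.3 kcal/mol between the minima at the two ends of the path, in electronic energy at ωB97M-V/def2-TZVP//B3LYP-D3(BJ)/def2-SVP in the gas phase.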